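The forecaster had the structures and the list of bonds that change, and it had no energy, no length and no charge from the calculation. So what can be read from the drawing alone? The step as drawn is `[CH:1]#[N+:6][NH-:9].C[C:8](CC#N)=[CH2:4]>>C[C@:8]1(CC#N)[NH:9][N:6]=[CH:1][CH2:4]1`. As drawn, from left to right, this step is a 1,3-dipolar cycloaddition of a nitrile imine to an alkene. Partner A is `[CH:1]#[N+:6][NH-:9]`, which bears C1, N6 and N9, and partner B is `[CH2:4]=[C:8](C)CC#N`, which bears C4 and C8.

In partner A, C1 is the terminal carbon, triply bonded to N6. N6 carries the formal positive charge, and N9, which bears a hydrogen, carries the formal negative one. In partner B, C4 is an unsubstituted methylene end, and C8 carries a methyl group and a cyanomethyl group. Two bonds must form, C1-C4 and N9-C8, and they close a ring of five atoms. C1-N6 drops to a double bond, and C4-C8 drops to a single bond.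

What could be inferred from this much? The forecaster reasoned that C1 is the more nucleophilic and more accessible end of the dipole. It reasoned that C1 should attack the unsubstituted methylene C4. C1-C4 should therefore be the shorter forming bond at the transition state. The forecaster expected N9 to have the harder approach to the doubly substituted C8. That bond should stay long.

For the barrier, the forecaster reasoned that nitrile imines are highly reactive and pay small distortion penalties. It thought the alkene only mildly deactivated by substitution. From those two points it inferred its figure for the barrier above the complex. The forecaster argued that a strongly exothermic step should reach its transition state early. Both forming bonds should then still be long.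

Each of those claims needs a number, and each number needs a stated footing. Here is that footing: what follows is electronic energy at ωB97M-V/def2-TZVP on geometries from B3LYP-D3(BJ)/def2-SVP in the gas phase, with each barrier counted from the complex of the two partners, wherever nothing else is named.

Which pair of frontier orbitals lies closer in energy? The gap from the HOMO of partner A to the LUMO of partner B at B3LYP-D3(BJ)/def2-SVP, 6.2 eV, is smaller than the gap from the HOMO of partner B to the LUMO of partner A at B3LYP-D3(BJ)/def2-SVP, 6.8 eV.

What does it cost to bring the two partners into the shape of the saddle point? The electronic distortion energy of partner A at B3LYP-D3(BJ)/def2-SVP in the gas phase, 11.2 kcal/mol, is larger than that of partner B, 5.2 kcal/mol. Against these costs the calculation sets an electronic interaction energy of -12.3 kcal/mol between the two distorted partners at the transition state at B3LYP-D3(BJ)/def2-SVP in the gas phase. The 11.2 kcal/mol of electronic energy to distort partner A, the 5.2 kcal/mol of electronic energy to distort partner B and the electronic interaction energy of -12.3 kcal/mol between them add up to the barrier of 4.1 kcal/mol in electronic energy above the separated molecules at B3LYP-D3(BJ)/def2-SVP in the gas phase.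

Now the height of the step itself, counted from the complex: the calculation has a barrier that comes to 12.1 kcal/mol in electronic energy above the complex of the two partners at ωB97M-V/def2-TZVP//B3LYP-D3(BJ)/def2-SVP in the gas phase. The blind forecast of 12.0 kcal/mol for the barrier in electronic energy above the complex of the two partners at ωB97M-V/def2-TZVP//B3LYP-D3(BJ)/def2-SVP in the gas phase was 0.1 kcal/mol too low, which counts as a hit.

What lies at the far end of the path? Between the two minima stands a reaction energy that comes to -65.1 kcal/mol in electronic energy between the minima at the two ends of the path at ωB97M-V/def2-TZVP//B3LYP-D3(BJ)/def2-SVP in the gas phase.

How many stages does the path have? Along the path the bonds change in one stage.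

That leaves the geometry of the saddle point, taken one forming bond at a time. The optimised structure has a C1-C4 distance of 2.29 Å at the transition state. The forecast of 2.20 Å for C1-C4 was 0.09 Å too short, which counts as a hit. For the bond from N9, the same structure has an N9-C8 distance of 2.46 Å. The forecast of 2.50 Å for N9-C8 was 0.04 Å too long, which counts as a hit. For scale, the ring as closed has a C1-C4 distance of 1.51 Å at the product end of the path and an N9-C8 distance of 1.48 Å.

A distance alone does not say how much bonding is present, so a second measure is needed. It comes from the electrons: the charges are IAO charges and the bond orders are of Wiberg's kind, in the IAO basis, at B3LYP-D3(BJ)/def2-SVP. The forming bonds show a bond order of 0.27 for C1-C4 at the transition state and a bond order of 0.19 for N9-C8. Among the bonds already present in the partners, the saddle point has a bond order of 2.13 for C1-N6, a bond order of 1.65 for C4-C8 and a bond order of 1.47 for N6-N9.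

Has charge passed from one partner to the other by this point? The calculation has a net charge of 0.01 e on partner A at the transition state and a net charge of -0.01 e on partner B at the transition state. At the reacting atoms of partner A, -0.19 e on C1 at the reactant end of the path stands beside -0.13 e on C1 at the transition state. On the nitrogen end, -0.42 e on N9 at the reactant end of the path stands beside -0.38 e on N9 at the transition state.

How far have the two new bonds come? C1-C4 has made 27% of its change in bond order, and N9-C8 has made 20% of its change in bond order. The two forming bonds have made 24% of their change in bond order on average, with a synchronicity of 0.85 at the transition state. On the position of the saddle point along the path, the blind forecast that the transition state would be early holds: the saddle point is early.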